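In `CO[C:4]([S:9][CH2:6][CH:2]=[CH2:3])=[CH2:7]` the sulfur atom S9 links two carbon fragments. On one side stands C4, which bears a methoxy group and is joined by a double bond to the methylene end C7. On the other side stands the methylene carbon C6, which is attached to C2, and C2 is joined by a double bond to the methylene end C3. The methoxy group is the only substituent on this chain of atoms. Counting from C7 through C4, S9, C6 and C2 to C3 gives six atoms, so a contact between the two methylene ends closes a ring of six reacting atoms.

The change is written `CO[C:4]([S:9][CH2:6][CH:2]=[CH2:3])=[CH2:7]>>CO[C:4](=[S:9])[CH2:7][CH2:3][CH:2]=[CH2:6]`. C7-C3 forms and S9-C6 breaks. The double bonds shift around the ring: C4-S9 rises to a double bond and C6-C2 rises to a double bond, while C7-C4 drops to a single bond and C2-C3 drops to a single bond. The product `CO[C:4](=[S:9])[CH2:7][CH2:3][CH:2]=[CH2:6]` keeps the methoxy group and S9 on C4, and its carbon chain runs from C4 through C7 and C3 to C2, which now ends in the methylene C6. Both rival paths make and break exactly these bonds and connect the same two structures. They go by the shape of the ring at the transition state: one is the boat path, the other the chair path.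

From the structures alone, the forecaster reasoned that a chair would keep the forming and breaking bonds staggered about the ring. The forecaster thought that a chair would spare the six atoms the eclipsing along the C7-C3 and S9-C6 bonds. The forecaster mistakenly supposed that in a boat S9 and C2 would sit over one another, though it is C4 that sits over C2, and so thought that the sulfur lone pairs and the methoxy group would come closer to the allyl fragment at a cost in energy. The forecaster argued that the methoxy group would lower both barriers and would not discriminate strongly between the two shapes. The forecaster reasoned that sulfur with its longer bonds would loosen the ring, and that this would relieve part of the eclipsing in the boat. The forecaster expected that the chair path would lie below the boat path by a gap that the sulfur atom would narrow.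

Barriers are counted from the reactant at its lowest located minimum; unless something else is named they are given in electronic energy, in the gas phase, at ωB97M-V/def2-TZVP//B3LYP-D3(BJ)/def2-SVP. Turning to the two barriers, the blind forecast that the chair path would have the lower barrier holds: the barrier in electronic energy above the reactant at its lowest located minimum at ωB97M-V/def2-TZVP//B3LYP-D3(BJ)/def2-SVP in the gas phase on the chair path, 23.7 kcal/mol, is lower than that on the boat path, 28.1 kcal/mol. The blind forecast of 4.0 kcal/mol for the gap by which the chair path would lie below the other, both barriers taken in electronic energy above the reactant at its lowest located minimum at ωB97M-V/def2-TZVP//B3LYP-D3(BJ)/def2-SVP in the gas phase, came out 0.4 kcal/mol too small, which counts as a hit.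

The two saddle points can now be followed one at a time. Bond orders are Wiberg bond orders in the IAO basis, at B3LYP-D3(BJ)/def2-SVP. The boat geometry has 2.34 Å for C7-C3 and 2.36 Å for S9-C6 at the boat transition state. On average the two forming and breaking bonds stand at 41% of their change in bond order. Within that structure, at the boat transition state, C7-C3 is less advanced than S9-C6. The boat saddle point also has a synchronicity of 0.76 at the boat transition state. The chair geometry has 2.25 Å for C7-C3 and 2.28 Å for S9-C6 at the chair transition state. On average the two forming and breaking bonds stand at 40% of their change in bond order, and this saddle point has a synchronicity of 0.86 at the chair transition state. Along the reaction coordinate, the transition state is central in both paths.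

The barrier in electronic energy above the reactant at its lowest located minimum at ωB97M-V/def2-TZVP//B3LYP-D3(BJ)/def2-SVP in the gas phase of the chair path lies 4.4 kcal/mol below that of the boat path. The chair path is favoured over the boat path, of the paths computed.

What sets the two transition states apart? For the forming bond, C7-C3 at the boat transition state, 2.34 Å, is longer than that bond at the chair transition state, 2.25 Å. For the breaking bond, S9-C6 at the chair transition state, 2.28 Å, is shorter than that bond at the boat transition state, 2.36 Å. On the extent of change in the two bonds, the mean share of their change in bond order that the two forming and breaking bonds have made at the boat transition state, 41%, and that at the chair transition state, 40%, are about the same. On the balance between them, the synchronicity at the boat transition state, 0.76, is smaller than that at the chair transition state, 0.86. One further comparison concerns the barriers themselves: the barrier in electronic energy above the reactant at its lowest located minimum at B3LYP-D3(BJ)/def2-SVP in the gas phase on the boat path, 20.2 kcal/mol, is higher than that on the chair path, 16.7 kcal/mol. At the far end of both paths stands the common product, and there the reaction energy in electronic energy between the separate, relaxed molecules of the two sides at ωB97M-V/def2-TZVP//B3LYP-D3(BJ)/def2-SVP in the gas phase on the boat path, -16.4 kcal/mol, and that on the chair path, -16.3 kcal/mol, are about the same.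

Does the C7-C3 distance at the transition state go along with the barrier here?

In this pair the lower barrier in electronic energy above the reactant at its lowest located minimum at ωB97M-V/def2-TZVP//B3LYP-D3(BJ)/def2-SVP in the gas phase goes with the shorter C7-C3 distance at the transition state.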